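The bonds to be made and broken stand in the labelled reaction `CC(C)C[CH:8]=[CH2:5].C[C:6](=[O:2])[O:3][OH:1]>>CC(C)C[C@H:8]1[CH2:5][O:1]1.C[C:6]([OH:2])=[O:3]`: C5-O1, C8-O1 and H1-O2 form, while O1-H1 and O1-O3 break.

As drawn, from left to right, this step is an epoxidation of an alkene by a peracid (the Prilezhaev reaction).

On the left stand two molecules. The alkene `[CH2:5]=[CH:8]CC(C)C` is a terminal one, with its double bond between C5 and C8. C5 is a methylene end with two hydrogens, and C8 carries one hydrogen and an isobutyl group. The peracid is peracetic acid, `C[C:6](=[O:2])[O:3][OH:1]`: C6 bears a methyl group and the carbonyl oxygen O2, and a peroxy chain runs from C6 through O3 to O1, which bears H1. On the right, the epoxide `CC(C)C[C@H:8]1[CH2:5][O:1]1` has a three-membered ring of C5, C8 and O1, in which C5-C8 drops to a single bond. C8 is drawn in it as a stereocentre with a defined configuration. The second product is acetic acid, `C[C:6](=[O:3])[OH:2]`. O1 passes from O3 to the two carbons, and H1 passes from O1 to O2. In the acid, C6-O2 drops to a single bond and O3-C6 rises to a double bond, which makes O2 the hydroxyl oxygen and O3 the carbonyl oxygen.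

The comparison is of electronic energies in the gas phase; the geometries come from B3LYP-D3(BJ)/def2-SVP and stay the same at both levels; a reaction energy is the difference between the separate, relaxed molecules of the two sides. For this step the calculation gives a reaction energy of -48.3 kcal/mol at B3LYP-D3(BJ)/def2-SVP and of -49.8 kcal/mol at ωB97M-V/def2-TZVP: the reaction energy shifts by -1.5 kcal/mol. Among the 503 steps counted for this class, the median shift is -2.0 kcal/mol, with eight of ten between -2.8 kcal/mol and -1.4 kcal/mol; this step is among those counted and lies inside that span. For a further step in this class, its reaction energy at B3LYP-D3(BJ)/def2-SVP less 2.0 kcal/mol stands for the one at ωB97M-V/def2-TZVP, with a margin of 0.8 kcal/mol (how far the span above reaches from its median); what the margin covers is the shift's spread among the counted steps, not the error of either level. For this step the rule yields -48.3 kcal/mol less 2.0 kcal/mol, that is -50.3 kcal/mol; at ωB97M-V/def2-TZVP the calculation gives -49.8 kcal/mol, a gap of 0.5 kcal/mol, inside the margin.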